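Read from the drawing, `[CH2:7]=[CH:4][CH:8]=[O:1].C/[CH:5]=[CH:9]/Sc1ccccc1>>C[C@@H:5]1[CH2:7][CH:4]=[CH:8][O:1][C@H:9]1Sc1ccccc1` puts a methyl group on C5 and a phenylthio group on C9. On the other partner, O1 is the carbonyl oxygen on C8, and C8 is joined through C4 to the methylene end C7. As drawn, from left to right, this step is a hetero-Diels-Alder reaction of a heterodiene with an alkene. The group on the alkene carbon without the donor sits under the heterodiene's two inner atoms, and the donor group on the alkene points away from them. Two bonds form, C7-C5 and O1-C9, and they close a six-membered ring. C4-C8 rises to a double bond, while C7-C4, C8-O1 and C5-C9 each drops to a single bond.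

From these structures alone, a reader can reason toward both energies. The forecaster reasoned that the sulfur lone pair would push electron density toward C5. It reasoned that C7 would be the electrophilic end of the other partner. The forecaster pictured a concerted and moderately polar path. It thought that the methyl group on C5 would make the barrier higher. For the energy of the whole step, the forecaster reasoned that exchanging two pi bonds for two sigma bonds would be clearly downhill. It expected three losses to eat into that gain: the conjugation in the carbonyl partner, the conjugation between sulfur and the alkene, and the contact of the methyl and phenylthio groups on adjacent ring carbons.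

What the calculation can settle is how high the saddle point lies and how far apart the two sides of the step stand. The setting, unless another is named: electronic energy, ωB97M-V/def2-TZVP//B3LYP-D3(BJ)/def2-SVP, the gas phase, with a barrier measured from the separated molecules. The transition state computed for this step is the endo one. Endo and exo go by the alkene's methyl group here, and not by its thioether group. The saddle point stands at a 20.6 kcal/mol barrier in electronic energy above the separated molecules at ωB97M-V/def2-TZVP//B3LYP-D3(BJ)/def2-SVP in the gas phase. The blind forecast of 22.0 kcal/mol for the barrier in electronic energy above the separated molecules at ωB97M-V/def2-TZVP//B3LYP-D3(BJ)/def2-SVP in the gas phase came out 1.4 kcal/mol too high, which counts as a hit.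

That figure depends on where the count begins. The two partners can also meet first in a complex, and the count can start there. The same saddle point then carries a 24.1 kcal/mol barrier in electronic energy above the complex of the two partners at ωB97M-V/def2-TZVP//B3LYP-D3(BJ)/def2-SVP in the gas phase. The two zeros can also be compared on the level of the geometries. Counted from the complex of the two partners the barrier in electronic energy at B3LYP-D3(BJ)/def2-SVP in the gas phase is 6.7 kcal/mol higher than counted from the separated molecules. The depth of the complex is no sharp number here: in a double-zeta basis close partners borrow each other's basis functions, and that lowers both the complex and the transition state by a few kcal/mol against the separated molecules.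

The next variable is the level, while the structures stay fixed. Level after level on the same structures (the saddle point and the minima on both sides, from B3LYP-D3(BJ)/def2-SVP), the barrier in electronic energy above the separated molecules in the gas phase reads 11.8 kcal/mol at B3LYP-D3(BJ)/def2-SVP, 18.0 kcal/mol at M06-2X/6-311+G(d,p), 10.1 kcal/mol at PBE0-D3(BJ)/def2-SVP, 19.3 kcal/mol at ωB97X-D/6-311+G(d,p) and 20.6 kcal/mol at ωB97M-V/def2-TZVP. Three of these readings can be set against the first. With B3LYP-D3(BJ)/def2-SVP as the reference, M06-2X/6-311+G(d,p)//B3LYP-D3(BJ)/def2-SVP gives a barrier, counted from the separated molecules, that is 6.2 kcal/mol higher, in electronic energy in the gas phase. Next, with B3LYP-D3(BJ)/def2-SVP as the reference, PBE0-D3(BJ)/def2-SVP//B3LYP-D3(BJ)/def2-SVP gives a barrier, counted from the separated molecules, that is 1.7 kcal/mol lower, in electronic energy in the gas phase. Finally, with B3LYP-D3(BJ)/def2-SVP as the reference, ωB97X-D/6-311+G(d,p)//B3LYP-D3(BJ)/def2-SVP gives a barrier, counted from the separated molecules, that is 7.5 kcal/mol higher, in electronic energy in the gas phase.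

The path leads on to the product ring. The step closes with a -25.2 kcal/mol reaction energy in electronic energy between the minima at the two ends of the path at B3LYP-D3(BJ)/def2-SVP in the gas phase. The same ends carry a -27.5 kcal/mol reaction energy in electronic energy between the minima at the two ends of the path at ωB97M-V/def2-TZVP//B3LYP-D3(BJ)/def2-SVP in the gas phase. The step also has a -30.9 kcal/mol reaction energy in electronic energy between the separate, relaxed molecules of the two sides at ωB97M-V/def2-TZVP//B3LYP-D3(BJ)/def2-SVP in the gas phase. The blind forecast of -18.0 kcal/mol for the reaction energy in electronic energy between the separate, relaxed molecules of the two sides at ωB97M-V/def2-TZVP//B3LYP-D3(BJ)/def2-SVP in the gas phase came out 12.9 kcal/mol too high.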